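Consider the trifluoromethyl member and the ethyl member side by side: `C/[N+:6]([CH2-:5])=[CH:3]/C.C[C:1]#[C:8]C(F)(F)F>>C[N:6]1[CH2:5][C:8](C(F)(F)F)=[C:1](C)[C@@H:3]1C` and `C/[N+:6]([CH2-:5])=[CH:3]/C.CC[C:8]#[C:1]C>>CC[C:8]1=[C:1](C)[C@@H:3](C)[N:6](C)[CH2:5]1`. Their drawings differ at one place, the group on C8. The trifluoromethyl member has three fluorines on the carbon attached to C8, and the ethyl member has a two-carbon chain there. The remaining members meet the same partner, `[CH2-]/[N+](C)=C\C`, with `CC#COC` in the methoxy member, `CC#CCO` in the hydroxymethyl member and `CC#CSC` in the methylthio member.

What all five share can be read from the drawings. In the common partner, the nitrogen N6 bears a formal positive charge and carries a methyl group. It is joined to the methylene end C5, which bears a formal negative charge, and it is drawn double to C3, which carries a methyl group of its own. In the other partner, C1 and C8 are joined by a triple bond, and C1 carries a methyl group in every member. Two bonds form, C3-C1 and C5-C8. As drawn, C3-N6 drops to a single bond. C1-C8, drawn triple in the reactant, is drawn double in the product. At the transition state the reacting atoms form a ring of five atoms in every member: C1, C3, N6, C5 and C8.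

The variation sits directly on a reacting atom, the carbon C8 that receives C5. The members fall into two groups by the atom that joins the group to C8. That atom is oxygen in the methoxy member and sulfur in the methylthio member. It is carbon in the hydroxymethyl, trifluoromethyl and ethyl members, and these three differ again beyond that carbon: a hydroxyl oxygen, three fluorines, or a further carbon.

Three questions stand open. How high is the barrier in each member? Which other quantity changes from member to member along with it? And how do the two new bonds compare at the saddle point?

The barriers come next. As a convention, unless something else is named, barriers are counted from the separated molecules and given in electronic energy, in the gas phase, at ωB97M-V/def2-TZVP//B3LYP-D3(BJ)/def2-SVP. The five members stand in rising order of the barrier in electronic energy above the separated molecules at ωB97M-V/def2-TZVP//B3LYP-D3(BJ)/def2-SVP in the gas phase: the trifluoromethyl member, -3.1 kcal/mol; the methylthio member, 0.2 kcal/mol; the hydroxymethyl member, 2.0 kcal/mol, and the methoxy member, 2.6 kcal/mol, about the same; the ethyl member, 4.9 kcal/mol. Across the series the calculation spans a range of 8.0 kcal/mol between the lowest and the highest value of the barrier in electronic energy above the separated molecules at ωB97M-V/def2-TZVP//B3LYP-D3(BJ)/def2-SVP in the gas phase in the series.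

Now the reaction energies. The members stand in rising order of the reaction energy in electronic energy between the separate, relaxed molecules of the two sides at ωB97M-V/def2-TZVP//B3LYP-D3(BJ)/def2-SVP in the gas phase: the methoxy member, -92.4 kcal/mol; the trifluoromethyl member, -89.6 kcal/mol; the methylthio member, -85.4 kcal/mol, and the hydroxymethyl member, -85.1 kcal/mol, about the same; the ethyl member, -83.0 kcal/mol. Does the reaction energy go along with the barrier here?

Among the five members, in six of the eight pairs that differ in both, the lower barrier in electronic energy above the separated molecules at ωB97M-V/def2-TZVP//B3LYP-D3(BJ)/def2-SVP in the gas phase goes with the lower reaction energy between the separate, relaxed molecules of the two sides, in the other two with the higher; in one further pair the barrier differs though the reaction energy does not.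

The next quantity is the length of C5-C8 at the transition state. The optimised structures stand in rising order of the length of C5-C8 at the transition state: the methoxy member, 2.38 Å; the ethyl member, 2.45 Å, and the hydroxymethyl member, 2.48 Å, about the same; the trifluoromethyl member, 2.55 Å, and the methylthio member, 2.56 Å, about the same. Each member's two new bonds can also be set against each other. C3-C1 at the transition state of the methoxy member, 2.70 Å, is longer than C5-C8, 2.38 Å. C5-C8 at the transition state of the trifluoromethyl member, 2.55 Å, is shorter than C3-C1, 2.60 Å, and C5-C8 at the transition state of the methylthio member, 2.56 Å, is longer than C3-C1, 2.43 Å. C3-C1 at the transition state of the hydroxymethyl member, 2.46 Å, and C5-C8, 2.48 Å, are about the same, and C3-C1 at the transition state of the ethyl member, 2.47 Å, and C5-C8, 2.45 Å, are about the same. Does the C3-C1 distance at the transition state go along with the barrier?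

Among the five members, in four of the seven pairs that differ in both, the lower barrier in electronic energy above the separated molecules at ωB97M-V/def2-TZVP//B3LYP-D3(BJ)/def2-SVP in the gas phase goes with the longer C3-C1 distance at the transition state, in the other three with the shorter: the two do not go one way together; in two further pairs the barrier differs though that distance does not.

For what comes next, bond orders are Wiberg bond orders in the IAO basis and charges are IAO charges, at B3LYP-D3(BJ)/def2-SVP. Along the path, the transition state is early in all five members. At the transition state of the hydroxymethyl member, C3-C1 and C5-C8 are about equally far along, and at the transition state of the methylthio member, C3-C1 and C5-C8 are about equally far along. C5-C8 and C3-C1 are about equally far along at the transition state of the trifluoromethyl member, and C5-C8 and C3-C1 are about equally far along at the transition state of the ethyl member.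

Charges remain, beginning on the partner common to all members. For the pair that opened this discussion, the calculation has C3 with a charge of -0.14 e at the transition state of the trifluoromethyl member and C3 with a charge of -0.13 e at the transition state of the ethyl member. At the methylene end it has C5 with a charge of -0.32 e at the transition state of the trifluoromethyl member and C5 with a charge of -0.32 e at the transition state of the ethyl member. The two atoms of the triple bond are next. For C1, the members stand in rising order of the charge on C1 at the transition state: the methoxy member, -0.19 e; the ethyl member, -0.10 e, and the methylthio member, -0.10 e, and the hydroxymethyl member, -0.09 e, about the same; the trifluoromethyl member, -0.02 e. C8 holds the varied group. There the members stand in rising order of the charge on C8 at the transition state: the methylthio member, -0.28 e; the trifluoromethyl member, -0.17 e; the hydroxymethyl member, -0.13 e; the ethyl member, -0.10 e; the methoxy member, 0.08 e. Does the charge on C8 go along with the barrier here?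

Among the five members, in seven of the nine pairs that differ in both, the lower barrier in electronic energy above the separated molecules at ωB97M-V/def2-TZVP//B3LYP-D3(BJ)/def2-SVP in the gas phase goes with the more negative charge on C8 at the transition state, in the other two with the more positive.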